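Question: how does `C=C1C(=O)O[C@H]1C` split into `C=C=CC` and `O=C=O`, in what order do the ring bonds change, and how high is the barrier?

Begin at the reactant end of the path, with every bond still as drawn. The labelled structure is `C=[C:1]1[C:3](=O)[O:8][C@H:4]1C`. It holds a ring of four atoms: C1, C3, O8 and C4. C1 carries a methylene group outside the ring. C3 carries the carbonyl oxygen. C4 carries a methyl group and a hydrogen. O8 links C3 and C4.

The products are `C=[C:1]=[CH:4]C` and `O=[C:3]=[O:8]`. Comparing both sides gives the list of changes. C3-C1 breaks. C4-O8 breaks. C4-C1 rises to a double bond, and C3-O8 rises to a double bond. The two bonds that break lie on opposite sides of the ring, so the ring is cut into a fragment of C1 and C4 and a fragment of C3 and O8. The reacting atoms at the transition state form a ring of four atoms.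

Three things are open. Do the two ring bonds give way as a pair or one after the other? Where on the path does the transition state lie? How high is the climb?

Two conventions are needed for what comes next. For the bonds, the charges are IAO charges and the bond orders are of Wiberg's kind, in the IAO basis. For the energies, unless something else is named, an energy here is an electronic energy at B3LYP-D3(BJ)/def2-SVP in the gas phase, and a barrier is counted from the minimum at the reactant end of the path.

The place to look on the way up is the pair of breaking bonds, each with its length and bond order side by side. In the calculation, 49% into the stretch of the path in which the bonds change, the electronic energy at B3LYP-D3(BJ)/def2-SVP in the gas phase stands at 42.2 kcal/mol above the minimum at the reactant end of the path; C3-C1 is 1.66 Å long (bond order 0.73), C4-O8 is 2.22 Å long (0.31).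

How does the sequence of the two cuts come out over the whole path? The computed answer is that along the path C3-C1 lags behind C4-O8.

Where is the top? According to the computed path, the transition state comes at 57% of the stretch of the path in which the bonds change.

Beyond the top, the thing to look at is again the same pair of bonds, now on the product side of the path. There, 74% into the stretch of the path in which the bonds change, the electronic energy at B3LYP-D3(BJ)/def2-SVP in the gas phase stands at 37.4 kcal/mol above the minimum at the reactant end of the path; C3-C1 is 1.94 Å long (bond order 0.29), C4-O8 is 2.37 Å long (0.04).

What remains is the height of the climb. The path's own level yields a barrier of 44.4 kcal/mol in electronic energy above the minimum at the reactant end of the path at B3LYP-D3(BJ)/def2-SVP in the gas phase. On the same geometries, the second level yields a barrier of 49.5 kcal/mol in electronic energy above the minimum at the reactant end of the path at ωB97M-V/def2-TZVP//B3LYP-D3(BJ)/def2-SVP in the gas phase.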